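The question is how the barrier differs between `CS[C:7](=[S:2])[O:9][C@@H:8](C)[CH2:3]C#N`, the cyanomethyl member, and `CSC(=S)O[C@@H](C)CC(C)C`, the isobutyl member, and what their transition states show.

As drawn, C8 carries O9, a methyl group and the group that varies, cyanomethyl or isobutyl. O9 is bonded to C7, and C7 bears the thiocarbonyl sulfur S2 and a methylthio group. The methylene carbon of the varied group is C3, which holds H3. Beyond C3 stands a cyano group in the cyanomethyl member and an isopropyl group in the isobutyl member.

The two members react as `CS[C:7](=[S:2])[O:9][C@@H:8](C)[CH2:3]C#N>>CS[C:7]([SH:2])=[O:9].C/[CH:8]=[CH:3]/C#N` and `CS[C:7](=[S:2])[O:9][C@@H:8](C)[CH2:3]C(C)C>>CS[C:7]([SH:2])=[O:9].CC(C)/[CH:3]=[CH:8]/C`. H3-S2 forms, H3-C3 breaks, C8-O9 breaks, C3-C8 rises to a double bond, O9-C7 rises to a double bond and C7-S2 drops to a single bond. The reacting atoms form a ring of six atoms at the transition state. The varied group contains C3, an atom that loses a bond.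

The forecaster reasoned that negative charge would build on C3 as H3 moves to S2. A cyano group on C3 should stabilise that charge and should conjugate with the forming double bond. An isopropyl group on C3 would offer neither help. The forecaster concluded that the cyanomethyl member would have the lower barrier and that these two effects would produce the gap.

The level is ωB97M-V/def2-TZVP//B3LYP-D3(BJ)/def2-SVP in the gas phase and the energies are given in electronic energy, unless something else is named; a barrier is counted from the reactant at its lowest located minimum. The blind forecast that the cyanomethyl member would have the lower barrier does not hold: the barrier in electronic energy above the reactant at its lowest located minimum at ωB97M-V/def2-TZVP//B3LYP-D3(BJ)/def2-SVP in the gas phase for the cyanomethyl member, 42.1 kcal/mol, is higher than that for the isobutyl member, 40.2 kcal/mol. On the size of the gap, the blind forecast of 4.0 kcal/mol for the gap by which the cyanomethyl member would lie below the other, both barriers taken in electronic energy above the reactant at its lowest located minimum at ωB97M-V/def2-TZVP//B3LYP-D3(BJ)/def2-SVP in the gas phase, came out 5.9 kcal/mol too large.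

In the calculation, the barrier in electronic energy above the reactant at its lowest located minimum at ωB97M-V/def2-TZVP//B3LYP-D3(BJ)/def2-SVP in the gas phase of the isobutyl member lies 1.9 kcal/mol below that of the cyanomethyl member. A second pair of barriers comes with the geometries: the barrier in electronic energy above the reactant at its lowest located minimum at B3LYP-D3(BJ)/def2-SVP in the gas phase for the cyanomethyl member, 36.0 kcal/mol, is higher than that for the isobutyl member, 34.2 kcal/mol.

Now to the transition states. The bond orders are of Wiberg's kind, in the IAO basis and the charges are IAO charges, at B3LYP-D3(BJ)/def2-SVP. The varied group holds the carbon that gives up H3. The bond to ask about next is H3-C3. At the transition state of the isobutyl member, H3-C3 is less advanced than C8-O9. Turning to the sulfur end of the hydrogen transfer, C8-O9 is further along than H3-S2 at the transition state of the isobutyl member. Across the ring, the mean share of their change in bond order that the three forming and breaking bonds have made at the transition state of the isobutyl member, 45%, is smaller than that at the transition state of the cyanomethyl member, 51%. For how evenly the bonds change, the synchronicity at the transition state of the isobutyl member, 0.71, is smaller than that at the transition state of the cyanomethyl member, 0.89. On the position along the path, the transition state is central in both members. At the end of the step, the reaction energy in electronic energy between the separate, relaxed molecules of the two sides at ωB97M-V/def2-TZVP//B3LYP-D3(BJ)/def2-SVP in the gas phase for the isobutyl member, 14.3 kcal/mol, is higher than that for the cyanomethyl member, 12.4 kcal/mol.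

The computed charges come next, atom by atom. At C3, the charge on C3 at the transition state of the isobutyl member, -0.25 e, is more positive than that at the transition state of the cyanomethyl member, -0.31 e. At O9, the charge on O9 at the transition state of the isobutyl member, -0.45 e, is more negative than that at the transition state of the cyanomethyl member, -0.41 e. The two members are about the same in the charge on H3 and the charge on C8, all at the transition state. At S2, the atom that receives H3, the charge on S2 at the transition state of the cyanomethyl member, -0.16 e, is more positive than that at the transition state of the isobutyl member, -0.22 e.

Does the charge on S2 at the transition state go along with the barrier?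

In this pair the lower barrier in electronic energy above the reactant at its lowest located minimum at ωB97M-V/def2-TZVP//B3LYP-D3(BJ)/def2-SVP in the gas phase goes with the more negative charge on S2 at the transition state.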